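`O=[N+]([O-])c1ccc(-c2cc[c:1](-[c:4]3[n:7][o:5][c:3](=O)[o:9]3)cc2)cc1>>O=[C:3]=[O:5].O=[N+]([O-])c1ccc(-c2cc[c:1]([N:7]=[C:4]=[O:9])cc2)cc1`

`CC(C)c1cc[c:1](-[c:4]2[n:7][o:5][c:3](=O)[o:9]2)cc1>>CC(C)c1cc[c:1]([N:7]=[C:4]=[O:9])cc1.O=[C:3]=[O:5]`

The two reactions shown share their class: either one, taken from left to right as drawn, is a loss of carbon dioxide from a dioxazolone to an isocyanate (the Lossen type).

Same in the 4-nitrophenyl member and the isopropyl member: the left-hand side is one molecule, a benzene ring bearing a five-membered dioxazolone ring, and the right-hand side is two molecules, an aryl isocyanate and carbon dioxide. Atom map for the left-hand side, valid for both: C1 is the benzene carbon bonded to C4. C4 is also bonded to N7 and O9, N7 to O5, and C3 to O5, O9 and the carbonyl oxygen. On the right-hand side, the chain C1, N7, C4, O9 is the isocyanate, and C3 with O5 and that carbonyl oxygen is the carbon dioxide.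

Bond changes, identical in both members: C1-N7 forms, and this bond is new on the right-hand side. Three bonds are gone: C1-C4, N7-O5 and C3-O9 break. C4-O9 rises to a double bond, and O5-C3 rises to a double bond too.

The one changed group: the 4-nitrophenyl member has a 4-nitrophenyl group where the isopropyl member has an isopropyl group. On both sides of each reaction it stands on the benzene carbon para to C1, so it sits on no atom whose bonds change and next to none.

Either member's reaction energy is a difference between the separate, relaxed molecules of the two sides: right-hand side less left-hand side; a difference of 1.0 kcal/mol or less is too close to call; above that, the lower reaction energy is the more negative or less positive one; what is compared throughout is the reaction energy at B3LYP-D3(BJ)/def2-SVP in the gas phase; neither kind of energy has structures of its own: structures and harmonic frequencies are those of B3LYP-D3(BJ)/def2-SVP; in the free energies the temperature is 298.15 K and each molecule is an ideal gas at 1 atm; one molecule ends as two in both reactions: translation and rotation are gained at the cost of vibration, a gain of entropy that the free energy counts and the electronic energy does not.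

The 4-nitrophenyl member has a reaction energy of -41.6 kcal/mol in electronic energy, the isopropyl member one of -40.3 kcal/mol: the 4-nitrophenyl member is lower in reaction energy by 1.3 kcal/mol.

The 4-nitrophenyl member's reaction energy in free energy amounts to -55.6 kcal/mol, the isopropyl member's to -54.3 kcal/mol, so that the 4-nitrophenyl member lies 1.3 kcal/mol lower.

The difference, the isopropyl member's reaction energy less the 4-nitrophenyl member's, is itself a reaction energy: that of a formal exchange, the isopropyl member's reaction run forwards and the 4-nitrophenyl member's run backwards.

The step from electronic energy to free energy changes the reaction energy of the 4-nitrophenyl member by -14.0 kcal/mol and that of the isopropyl member by -14.0 kcal/mol; the difference is +1.3 kcal/mol both times: unchanged to the tenth.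

In this class, where 269 pairs of 190 reactions are counted, by size, reaction energies shift by 14.1 kcal/mol in the median and differences change by 0.3 kcal/mol; eight in ten differences change by no more than 0.6 kcal/mol; for the 104 pairs that can be ranked in electronic energy, the ranking in free energy is the same in 93, reversed in none and too close to call in 11; that count includes this pair.

In the case of one more pair from this class, take the difference in free energy to be its value in electronic energy: within 0.6 kcal/mol of that value eight times out of ten; in 93 of the 104 ranked pairs the lower member stays the same; single reaction energies are shifted at least twice as much, 14.1 kcal/mol against 0.3 kcal/mol in the median; the counts compare one setting with the other and give no verdict on the harmonic treatment.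

The rule holds exactly here: the difference is the same to the tenth at both settings; the 4-nitrophenyl member stays the lower member, in electronic energy and in free energy.

How often such an estimate holds was counted on some computed cases of the class; for further cases it may hold less often.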